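A: In `FC(F)(F)c1ccc(S[C:4]([O:3][CH2:6][CH:8]=[CH2:5])=[S:9])cc1>>FC(F)(F)c1ccc(S[C:4](=[O:3])[S:9][CH2:5][CH:8]=[CH2:6])cc1`, C4 carries three heteroatoms: O3, S9 and a sulfur that bears a benzene ring with a trifluoromethyl group para to it. O3 carries the allyl chain, with C6 as its methylene, C8 in the middle and C5 at the terminal alkene end.

B: And what has to change?

A: S9-C5 forms and O3-C6 breaks. C4-O3 rises to a double bond, S9-C4 drops to a single bond, C6-C8 rises to a double bond and C8-C5 drops to a single bond. The atoms S9, C4, O3, C6, C8 and C5 form a ring of six atoms at the transition state, in the chair shape.

A: As drawn, from left to right, this step is a concerted [3,3] rearrangement of an O-allylic thiono compound to the S-allylic thiolo compound.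

B: What would a forecast from the structures alone say?

A: The forecaster reasoned that the carbon-oxygen double bond gained would be far stronger than the thione bond lost. It expected the new carbon-sulfur single bond to be only modestly weaker than the carbon-oxygen single bond it replaces, so the step should be clearly downhill. For the barrier the forecaster argued that sulfur would act as a soft, polarizable nucleophile and that the thiocarbonyl would be a good acceptor. It expected a barrier below that of an all-carbon analogue, and it thought the electron-poor aryl group might bring it down a little further.

B: On what terms do we count the energies?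

A: The level is ωB97M-V/def2-TZVP//B3LYP-D3(BJ)/def2-SVP in the gas phase and the energies are given in electronic energy, unless something else is named; a barrier is counted from the reactant at its lowest located minimum.

B: So how high is the climb?

A: The calculation gives a barrier of 30.7 kcal/mol in electronic energy above the reactant at its lowest located minimum at ωB97M-V/def2-TZVP//B3LYP-D3(BJ)/def2-SVP in the gas phase. The blind forecast of 24.0 kcal/mol for the barrier in electronic energy above the reactant at its lowest located minimum at ωB97M-V/def2-TZVP//B3LYP-D3(BJ)/def2-SVP in the gas phase was 6.7 kcal/mol too low.

B: What happens to that number from one kind of energy to the next?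

A: Next comes a barrier of 29.3 kcal/mol in electronic energy with zero-point energy above the reactant at its lowest located minimum at ωB97M-V/def2-TZVP//B3LYP-D3(BJ)/def2-SVP in the gas phase. The enthalpy gives a barrier of 29.0 kcal/mol in enthalpy above the reactant at its lowest located minimum at ωB97M-V/def2-TZVP//B3LYP-D3(BJ)/def2-SVP in the gas phase. Free energy brings a barrier of 29.0 kcal/mol in free energy (harmonic, 1 atm) above the reactant at its lowest located minimum at ωB97M-V/def2-TZVP//B3LYP-D3(BJ)/def2-SVP in the gas phase. The treatment of the low modes brings a barrier of 29.4 kcal/mol in free energy (low modes after Grimme, 1 atm) above the reactant at its lowest located minimum at ωB97M-V/def2-TZVP//B3LYP-D3(BJ)/def2-SVP in the gas phase.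

B: And the standard state?

A: A standard state says at which concentration or pressure the free energy of a dissolved species is counted. The harmonic treatment then gives a barrier of 29.0 kcal/mol in free energy (harmonic, 1 M) above the reactant at its lowest located minimum at ωB97M-V/def2-TZVP//B3LYP-D3(BJ)/def2-SVP in the gas phase.

B: Now keep the geometries and change the level. What comes out?

A: Keeping the structures of the saddle point and of the minima on both sides as B3LYP-D3(BJ)/def2-SVP gave them, the barrier in electronic energy above the reactant at its lowest located minimum in the gas phase is 26.5 kcal/mol at B3LYP-D3(BJ)/def2-SVP, 30.7 kcal/mol at M06-2X/6-311+G(d,p), 27.6 kcal/mol at PBE0-D3(BJ)/def2-TZVP, 33.8 kcal/mol at ωB97X-D/def2-SVP and 30.7 kcal/mol at ωB97M-V/def2-TZVP.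

B: And a continuum medium?

A: Toluene comes first: going from the gas phase to a conductor-like polarizable continuum model of toluene at B3LYP-D3(BJ)/def2-SVP, in electronic energy, lowers the barrier, counted from the reactant at its lowest located minimum, by 1.3 kcal/mol. Acetonitrile comes next: going from the gas phase to a conductor-like polarizable continuum model of acetonitrile at B3LYP-D3(BJ)/def2-SVP, in electronic energy, lowers the barrier, counted from the reactant at its lowest located minimum, by 2.4 kcal/mol.

B: Where does the step lead?

A: The path ends on a reaction energy of -13.2 kcal/mol in electronic energy between the minima at the two ends of the path at ωB97M-V/def2-TZVP//B3LYP-D3(BJ)/def2-SVP in the gas phase. The blind forecast of -15.0 kcal/mol for the reaction energy in electronic energy between the separate, relaxed molecules of the two sides at ωB97M-V/def2-TZVP//B3LYP-D3(BJ)/def2-SVP in the gas phase was 1.7 kcal/mol too low, which counts as a hit.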